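`C[CH:8]=[C:9]=O.CC(C)[CH:6]=[O:3]>>CC(C)[C@H:6]1[C@H:8](C)[C:9](=O)[O:3]1`

`O=[C:9]=[CH:8]F.CC(C)[CH:6]=[O:3]>>CC(C)[C@H:6]1[C@H:8](F)[C:9](=O)[O:3]1`

The pair shown is made of two reactions of a single class: from left to right as drawn, a [2+2] cycloaddition of a ketene with a carbonyl compound to a beta-lactone each time.

The single change between the two reactions is the group on C8: a methyl group in the methyl member, a fluoro group in the fluoro member. The left-hand side of each reaction holds two separate molecules, a ketene with the double bond C8-C9 and an aldehyde with the double bond C6-O3. The right-hand side of each holds one molecule, a beta-lactone whose four-membered ring runs through C6, C8, C9 and O3. Two bonds stand on the right-hand side that the left-hand side lacks: C8-C6 forms, and C9-O3 forms. C8-C9 drops to a single bond, and C6-O3 drops to a single bond. On the left-hand side the changed group sits on C8 of the ketene, an atom whose bonds change; on the right-hand side it sits on that same atom, now a ring carbon bonded to C6 and C9.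

The same structures, those optimised at B3LYP-D3(BJ)/def2-SVP, are used at both levels; one definition serves both members: right-hand side less left-hand side, taken between the separate, relaxed molecules of the two sides; lower means further towards the negative; at 1.0 kcal/mol or less apart, two reaction energies are too close to call; neither the kind of energy nor the medium changes: each number is an electronic reaction energy in the gas phase. At B3LYP-D3(BJ)/def2-SVP the reaction energy of the methyl member is -34.4 kcal/mol and that of the fluoro member -44.5 kcal/mol, so that the fluoro member lies 10.1 kcal/mol lower. At ωB97M-V/def2-TZVP, -35.5 kcal/mol is computed as the reaction energy of the methyl member, -45.8 kcal/mol as that of the fluoro member: a difference of 10.3 kcal/mol, and the fluoro member lies lower. On paper, the fluoro member's reaction forwards and the methyl member's backwards add up to an exchange, whose energy is the fluoro member's reaction energy less the methyl member's. Putting ωB97M-V/def2-TZVP in place of B3LYP-D3(BJ)/def2-SVP shifts the methyl member's reaction energy by -1.1 kcal/mol and the fluoro member's by -1.3 kcal/mol; the difference was -10.1 kcal/mol and becomes -10.3 kcal/mol: a change of 0.2 kcal/mol. For this class the count runs over 461 pairs, which draw on 357 reactions: 0.4 kcal/mol is the median size of a difference's change, 0.8 kcal/mol that of a reaction energy's shift; in eight pairs out of ten the change is 0.9 kcal/mol or less; of 393 pairs with a lower member at B3LYP-D3(BJ)/def2-SVP, that member is still the lower at ωB97M-V/def2-TZVP in 382, the other one in none, and the call is too close in 11; this pair is part of that count. For a pair of the class that was not counted, the difference at B3LYP-D3(BJ)/def2-SVP serves as the estimate at ωB97M-V/def2-TZVP, to within 0.9 kcal/mol eight times out of ten; the ranking is kept in 382 of 393 ranked pairs; for a single reaction energy the median shift is 0.8 kcal/mol, two times the difference's 0.4 kcal/mol or more; what is measured is the change of level, not the error of either level. For this pair the rule is off by 0.2 kcal/mol, a miss within the 0.9 kcal/mol that covers eight pairs in ten; and the fluoro member keeps the lower reaction energy from B3LYP-D3(BJ)/def2-SVP to ωB97M-V/def2-TZVP.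

How often such an estimate holds was counted on some computed cases of the class; for further cases it may hold less often.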